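What happens at the reacting atoms in this step, and which bonds are new on the product side?

Take the groups at the reacting atoms from the drawing: `C=C/[CH:1]=[N+:2](/C)[CH2-:4].OC[C:8]#[CH:5]>>C=C[C@H:1]1[N:2](C)[CH2:4][C:8](CO)=[CH:5]1`. The step drawn here, read from left to right, is a 1,3-dipolar cycloaddition of an azomethine ylide to an alkyne.

The ylide is a chain of three reacting atoms, C1, N2 and C4. C1 carries one hydrogen and a vinyl group. N2 carries a methyl group and the formal positive charge, and a double bond joins it to C1. C4 is a methylene end with the formal negative charge. In the alkyne, the second molecule on the left, C5 is the terminal carbon with its one hydrogen, and C8 carries a hydroxymethyl group.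

On the right stands a single molecule with a five-membered ring of one nitrogen and four carbons. Two bonds form: C1-C5 closes one side of the ring and C4-C8 closes the other. C1-N2 drops to a single bond. C5-C8, a triple bond on the left, is a double bond on the right, and it lies inside the ring. The right side is drawn with no formal charge on any atom. C1 is now a stereocentre, drawn with one configuration, and it bears the vinyl group, a hydrogen, N2 and C5.

A reaction energy is the difference between the separate, relaxed molecules of the two sides; the energies are electronic, in the gas phase; only the level of the energy changes: the geometries are those of B3LYP-D3(BJ)/def2-SVP. This step's reaction energy is -72.6 kcal/mol at B3LYP/def2-SVP and -79.2 kcal/mol at B3LYP-D3(BJ)/def2-SVP; the shift is -6.6 kcal/mol. Among the 482 steps counted for this class, the median shift is -7.4 kcal/mol, with eight of ten between -9.2 kcal/mol and -6.0 kcal/mol; this step, one of those counted, lies inside that span. As to a further step of the class, the estimate of the reaction energy at B3LYP-D3(BJ)/def2-SVP is the value at B3LYP/def2-SVP less 7.4 kcal/mol, with a margin of 1.8 kcal/mol (how far the span above reaches from its median); what the margin covers is the shift's spread among the counted steps, not the error of either level. Applied to this step, the rule turns -72.6 kcal/mol into -80.0 kcal/mol (less 7.4 kcal/mol), against -79.2 kcal/mol at B3LYP-D3(BJ)/def2-SVP, 0.8 kcal/mol away, inside the margin.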